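Trust nothing yet and start with the drawing itself: `F[Si:1](F)(F)[CH2:6]/[CH:2]=[CH:4]/c1ccc(Br)cc1>>F[Si:1](F)(F)[C@H:4](c1ccc(Br)cc1)[CH:2]=[CH2:6]`. On the left, three fluorine atoms sit on Si1, and Si1 is bonded to the methylene carbon C6. C6 is joined to C2, C2 is double-bonded to C4, and the double bond is drawn trans. C4 carries one hydrogen and a benzene ring with a bromine atom para to the chain. On the right, Si1 with its three fluorine atoms sits on C4, which keeps its ring and is drawn as a stereocentre of one configuration, while C2 and C6 make up a terminal vinyl group. The step drawn here, read from left to right, is a 1,3-silyl shift of an allylsilane.

Three carbons form the chain in question: C6, C2 and C4. Si1 stands at one end of it on the left and at the other end on the right. Each of these carbons keeps its hydrogens across the arrow: two on C6, one on C2, one on C4. The drawing demands this much: Si1-C4 forms and Si1-C6 breaks. C2-C4 drops to a single bond, and C6-C2 rises to a double bond. The ring and the fluorine atoms stay as drawn.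

Nothing in a drawing gives a length or an energy, so those have to come from the calculation, and its terms need fixing. By bond order is meant the Wiberg bond order in the IAO basis. Barriers are counted from the minimum at the reactant end of the path; unless something else is named they are given in electronic energy, in the gas phase, at B3LYP-D3(BJ)/def2-SVP.

How long are Si1-C4 and Si1-C6 midway through the change, and what bond order does each carry? Once 50% of the stretch of the path in which the bonds change lies behind, the electronic energy at B3LYP-D3(BJ)/def2-SVP in the gas phase has come to 46.9 kcal/mol above the minimum at the reactant end of the path; Si1-C4 measures 2.21 Å (bond order 0.31), Si1-C6 measures 2.20 Å (0.33).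

Where does the transition state lie? The transition state comes at 52% of the stretch of the path in which the bonds change.

Does that per cent say all there is on its position? Judged by how far the bond changes have come at the transition state, 53% on average (under 40% early, over 60% late), the transition state is central; the per cent of the stretch says where it lies on the way, which is another measure.

How high does the path climb? The calculation gives a barrier of 47.0 kcal/mol in electronic energy above the minimum at the reactant end of the path at B3LYP-D3(BJ)/def2-SVP in the gas phase. Beside it stands a barrier of 47.1 kcal/mol in electronic energy above the minimum at the reactant end of the path at ωB97M-V/def2-TZVP//B3LYP-D3(BJ)/def2-SVP in the gas phase. The path has a single stage.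

What do Si1-C4 and Si1-C6 show at the close of the stretch, and how high does that point stand? Once 100% of the stretch of the path in which the bonds change lies behind, the electronic energy at B3LYP-D3(BJ)/def2-SVP in the gas phase has come to 25.1 kcal/mol above the minimum at the reactant end of the path; Si1-C4 measures 1.89 Å (bond order 0.76), Si1-C6 measures 2.77 Å (0.06). From the point at 100% of that stretch the energy has 19.3 kcal/mol yet to fall to the minimum at the product end of the path. The calculation gives a reaction energy in electronic energy between the minima at the two ends of the path at B3LYP-D3(BJ)/def2-SVP in the gas phase that comes to 5.8 kcal/mol.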